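Student: If someone sees only the drawn structures of this step, how high a barrier and what kind of saddle point do they arrive at, and what does the calculation give?

Tutor: Let us begin with what the forecaster could see, and what not. It had the two reactants, `[NH:9]=[CH2:8]` and `C#C[NH:2][C:3]#C`, the single product `C#C[NH:2][CH2:8][NH:9][C:3]#C`, and the list of bonds that change. It had no energy, no length and no bond order from any calculation. From the drawings alone anyone can read the following. C8-N2 forms and N9-C3 forms, while N2-C3 breaks. C8 and N9 are joined by a double bond in the reactant and by a single bond in the product. The four reacting atoms N2, C8, N9 and C3 make a ring of four at the saddle point.

Now the reasoning. The forecaster pictured one four-centre exchange in which the alkynyl carbon is handed from one nitrogen to the other. It reasoned that a linear alkynyl carbon should be poor at sitting between two nitrogens in a bent arrangement. The forecaster argued that the lone pair of the amine nitrogen is partly spread into its two alkynyl arms, so that it should attack the imine carbon weakly. It thought the imine nitrogen would be only a weak partner for the alkynyl carbon. With no metal to help, the forecaster expected a costly exchange and guessed its barrier on those grounds. On the energy balance, the forecaster reasoned that a pi bond and a sigma bond would be traded for two sigma bonds, so that the step should release some energy but not a great deal. The forecaster concluded that the transition state should therefore be central. It expected the forming C8-N2 contact to be still long there, and it expected the breaking N2-C3 bond to be stretched to about the same distance.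

Next, the geometry that the calculation gives. The saddle point shows C8-N2 at 1.94 Å and N9-C3 at 1.54 Å and N2-C3 at 1.55 Å at the transition state. To ask how much each bond has changed we need a definition: by bond order is meant the Wiberg bond order in the IAO basis, by charge the IAO charge, at B3LYP-D3(BJ)/def2-SVP on the data set's geometries. On the two forming bonds, C8-N2 has made 49% of its change in bond order at the transition state, and N9-C3 has made 70% of its change in bond order. For the breaking bond, N2-C3 has made 30% of its change in bond order. Over all of them, the three forming and breaking bonds have made 50% of their change in bond order on average.

Now we need energies, and a convention for them: what follows is electronic energy at B3LYP-D3/TZVP in the gas phase wherever nothing else is named, with each barrier counted from the separate reactants, each as the data set optimised it on its own. The energies are the RGD1 data set's own, at B3LYP-D3/TZVP; the set assigned the saddle point to this reaction with a trained classifier and reports no path followed from it at a DFT level; bond orders and charges are ours, at B3LYP-D3(BJ)/def2-SVP on the data set's geometries. For the forward direction the calculation gives a barrier of 54.0 kcal/mol in electronic energy at B3LYP-D3/TZVP in the gas phase (above the separate reactants, each as the data set optimised it on its own). Between the two sides it gives a reaction energy of -24.8 kcal/mol in electronic energy at B3LYP-D3/TZVP in the gas phase (between the molecules of the two sides, each as the data set optimised it on its own). For the way back it gives a reverse barrier of 78.8 kcal/mol in electronic energy at B3LYP-D3/TZVP in the gas phase (above the product as the data set optimised it on its own).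

That leaves the verdicts, item by item. On the height of the barrier, the blind forecast of 45.0 kcal/mol for the barrier in electronic energy at B3LYP-D3/TZVP in the gas phase (above the separate reactants, each as the data set optimised it on its own) came out 9.0 kcal/mol too low. On the forming bond, the blind forecast of 1.90 Å for C8-N2 at the transition state came out 0.04 Å too short, which counts as a hit. On the breaking bond, the forecast of 1.85 Å for N2-C3 came out 0.30 Å too long. On where the saddle point lies, the blind forecast that the transition state would be central holds: the saddle point is central.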